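`Cc1cc(C(=O)[C@H]2C(=O)N(Cc3ccccc3)c3ccc(Br)cc32)[c:1]([C:4]([N:3]2[CH2:2]CCC[CH2:6]2)=[O:5])c(=O)[nH]1`

I start at C4-N3, the bond that turns. On one side sits the piperidine ring, joined through N3. On the other sits the carbonyl C4-O5, hung on C1 of the pyridone ring.

`Cc1cc(C(=O)[C@H]2C(=O)N(Cc3ccccc3)c3ccc(Br)cc32)[c:1]([C:4]([N:3]2[CH2:2]CCC[CH2:6]2)=[O:5])c(=O)[nH]1`

The step is a rotation around the carbon-nitrogen bond of a tertiary amide. The ring carbons on N3 are C2 and C6, and I follow both. The origin of energies and geometries is OrbMol v2 (a neural network potential). Beside C1, a ketone links the pyridone to an oxindole with a bromine on its benzene ring and a benzyl group on its nitrogen. The stereocentre sits at that far end.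

The forecaster saw a note on the starting form, the drawing and the kind of step, and no number. It reasoned that C2 and C6 were equivalent ring methylenes, and that swapping them could matter only through the distant stereocentre, which put the end almost level with the start. It judged that the two ortho neighbours on the pyridone forced the amide to stand nearly perpendicular to that ring, leaving the nitrogen lone pair wholly devoted to the carbonyl. That, with an electron-poor ring making the carbonyl carbon a better acceptor, argued for a barrier somewhat above that of a simple benzamide. Against this it weighed the gas phase, which offered no stabilisation of the polar ground state, and the strain of the piperidine ring in the planar form, relieved at the saddle. There it pictured the nitrogen pyramidalising and its lone pair decoupling from the carbonyl, which would stretch the axis into a single bond between an acyl carbon and an amine nitrogen.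

The calculation comes next, and I read it in order: energy first, then bonds, then angles. OrbMol v2 was fitted to ωB97M-V in def2-TZVPD. Now the energies. Barriers count from the starting minimum, in gas-phase electronic energy. I get an 18.0 kcal/mol barrier. The path was traced from one initial conformer. The guess for the barrier, 15.5 kcal/mol, turned out 2.5 kcal/mol too low. The end lies 5.1 kcal/mol above the start. That leaves a return barrier of 12.9 kcal/mol. On the end minus the start the forecaster said 0.2 kcal/mol, which is 4.9 kcal/mol too low.

Now the bonds. At the start C4-N3 is 1.34 Å, at the transition state 1.42 Å, at the end 1.35 Å. For the axis at the transition state the guess stood at 1.45 Å, 0.03 Å too long. The angle sum at N3 reads about 335° at the transition state, against 359° at the start and 357° at the end. At the start C4-O5 is 1.24 Å, at the saddle point 1.22 Å, at the end 1.23 Å. C4-C1 reads 1.48 Å at the saddle point, against 1.50 Å at the start and 1.50 Å at the end, and the group joined through C1-C4 turns as well.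

Now the angles. At the start the dihedral angle O5-C4-N3-C6 is about 5°, at the transition state 60°, at the end about 145°. The dihedral angle O5-C4-N3-C2 goes from about -165° at the start to -66° at the saddle point and to about -15° at the end. The side of O5 is held by C6 at the start and by C2 at the end. At the saddle point both groups on N3 lean toward O5, one on each face of the carbonyl plane. One last note for my own file. Only one of the two paths over the top was computed.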